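Notes to self on the ring contraction `C[c:2]1[cH:5][n:3][c:1](N)[nH:9]1>>[H]/[N:9]=[C:2](\C)[CH:5]1[N:3]=[C:1]1N`. The forecaster saw the two drawn structures, the list of bonds that change, and the method and medium that were asked for. It saw no energy, no length and no bond order from the calculation.

What the drawings say. The reactant `C[c:2]1[cH:5][n:3][c:1](N)[nH:9]1` is a five-membered ring of three carbons and two nitrogens, with an amino group on C1 and a methyl group on C2. In the product `[H]/[N:9]=[C:2](\C)[CH:5]1[N:3]=[C:1]1N` the atoms C1, N3 and C5 make up a three-membered ring, and C5 carries a side chain in which C2 is doubly bonded to N9. Two bonds do the main work. N9-C1 breaks. C1-C5 forms. The reacting atoms N9, C1, C5 and C2 make a ring of four atoms at the saddle point.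

Now the forecast. The forecaster pictured C1 moving from N9 onto C5 as a shift across a three-atom unit. The forecaster argued that a shift of this type should be forbidden in the ground state, and it reasoned that this alone should cost a great deal. The forecaster reasoned that the reactant ring would be strongly stabilised by its two nitrogens and the amino group, while the three-membered product should be much the poorer arrangement. The forecaster thought that the amino group could support positive character at C1 as the bond to N9 loosens, and it judged that the methyl group should help the new imine somewhat. In the forecaster's view neither effect would make up for what the ring gives away. From a product expected to lie high in energy, the forecaster inferred that the saddle point should look like the product. It expected C1-C5 to have closed a good way toward a single bond and N9-C1 to be stretched but still partly there.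

On to the calculation, geometry before energy. The saddle point shows lengths of 1.85 Å for C1-C5 and 2.25 Å for N9-C1 at the transition state. For reference, the path starts with N9-C1 measuring 1.37 Å at the reactant end of the path and finishes with C1-C5 measuring 1.44 Å at the product end of the path. A note on definitions: charges are IAO charges and bond orders are Wiberg bond orders in the IAO basis, at B3LYP-D3(BJ)/def2-SVP. By that count, N9-C1 has made 84% of its change in bond order at the transition state, and C1-C5 has made 42% of its change in bond order. On the sequence, along the path N9-C1 changes before C1-C5, and the path runs in one stage. The calculation also gives N9 with a charge of -0.27 e at the reactant end of the path and N9 with a charge of -0.54 e at the transition state.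

For the energies: what follows is electronic energy at ωB97M-V/def2-TZVP on geometries from B3LYP-D3(BJ)/def2-SVP in the gas phase wherever nothing else is named, with each barrier counted from the minimum at the reactant end of the path. The calculation gives a barrier of 88.5 kcal/mol in electronic energy above the minimum at the reactant end of the path at ωB97M-V/def2-TZVP//B3LYP-D3(BJ)/def2-SVP in the gas phase. It also gives a reaction energy of 48.0 kcal/mol in electronic energy between the minima at the two ends of the path at ωB97M-V/def2-TZVP//B3LYP-D3(BJ)/def2-SVP in the gas phase.

Verdicts, item by item. On the height: the blind forecast of 65.0 kcal/mol for the barrier in electronic energy above the minimum at the reactant end of the path at ωB97M-V/def2-TZVP//B3LYP-D3(BJ)/def2-SVP in the gas phase came out 23.5 kcal/mol too low. On the new bond: the blind forecast of 1.80 Å for C1-C5 at the transition state came out 0.05 Å too short, which counts as a hit. On the bond being given up: the forecast of 2.00 Å for N9-C1 came out 0.25 Å too short. On the position along the path: the blind forecast that the transition state would be late holds: this is a late transition state.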